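Two bonds have to be made or broken outright in `C[SiH:4](C)[O:6]/[CH:3]=[CH:2]\[C:7](c1cccc(C#N)c1)=[O:8]>>C[SiH:4](C)[O:8]/[C:7](c1cccc(C#N)c1)=[CH:2]\[CH:3]=[O:6]`: O8-Si4 forms and O6-Si4 breaks. Si4 is the one atom that changes its partner.

As drawn, from left to right, this step is a 1,5-shift of a silyl group between the two oxygens of a silyl enol ether of a 1,3-dicarbonyl compound.

What is the reactant? On the left, Si4 is bonded to O6, and O6 is bonded to C3. C3 carries one hydrogen and is double-bonded to C2, which also carries one hydrogen. C2 is bonded to C7, the carbon of a ketone group: C7 is double-bonded to O8 and carries an aryl ring. O6 is the silylated enol oxygen, and O8 is a carbonyl oxygen with no bond to silicon.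

What is the product? On the right, Si4 is bonded to O8, and O8 is bonded to C7. C7 still carries the aryl ring and is now double-bonded to C2. C2 is singly bonded to C3, and C3 with O6 and its one hydrogen makes up an aldehyde group. The two oxygens have exchanged their roles: the silyl enol ether now lies at the aryl end of the chain, and the carbonyl group at the other end.

What becomes of the bonds between the two oxygens? Read along the chain O8, C7, C2, C3, O6. O8-C7 drops to a single bond. C7-C2 rises to a double bond. C2-C3 drops to a single bond. C3-O6 rises to a double bond. These four changes of order belong to the same step as the two changes at Si4.

Which groups stand at the reacting atoms? Si4 carries two methyl groups and one hydrogen, on both sides of the arrow. C2 and C3 each carry one hydrogen. The aryl ring on C7 is a phenyl ring with a cyano group in the meta position relative to C7. The two ends of the chain differ in this: C7 bears the aryl ring and C3 bears a hydrogen.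

A bond's progress is the share made of its change in Wiberg bond order from end to end of the path; the energies, electronic, in the gas phase, at B3LYP-D3(BJ)/def2-SVP, count from the minimum at the reactant end of the path. The step has a barrier of 8.0 kcal/mol and a reaction energy of +0.6 kcal/mol. The saddle point in numbers: O8-Si4 1.95 Å (bond order 0.44) and O6-Si4 1.92 Å (bond order 0.45). There the two forming and breaking bonds have come 49% of their way on the mean; in its class, 31 steps computed alike, the median is 50% and eight of ten lie between 49% and 50%: this step lies at the lower edge of that span, within a point of its end. Cut in two at their median reaction energy, +0.7 kcal/mol, these steps stand so: the less uphill half has its saddle points at a median of 49%, the other half at 50%: within a point of each other: in this class the two halves do not part; this step is of the less uphill half. The 159 classes computed alike, cut in three by their median reaction energies: in the most downhill third (-108.0 kcal/mol to -34.6 kcal/mol) the classes' saddle points lie at a median of 26%, in the middle third at 39%, in the third at the uphill end (-9.5 kcal/mol to +38.3 kcal/mol) at 51%; this step's class, at +0.7 kcal/mol, is of the last third; for related steps textbooks know this direction, the more downhill the earlier the saddle point, as the Hammond postulate. A next step of this step's class has one point to allow for around the class's median: eight of ten or more of its steps keep within that.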